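In `C=C/[CH:9]=[N+:4](/C)[O-:8]`, C9 bears a vinyl group and one hydrogen, N4 bears a methyl group and the formal positive charge, and O8 bears the formal negative charge. In `C[CH:6]=[S:1]`, C6 bears a methyl group and one hydrogen, and is doubly bonded to S1. The whole step is drawn as `C=C/[CH:9]=[N+:4](/C)[O-:8].C[CH:6]=[S:1]>>C=C[C@@H:9]1[N:4](C)[O:8][C@H:6](C)[S:1]1`.

The step drawn here, read from left to right, is a 1,3-dipolar cycloaddition of a nitrone to a thiocarbonyl group.

Which bonds are new on the product side? Two bonds form: C9-S1 joins carbon to sulfur, and O8-C6 joins oxygen to carbon.

Which bonds are gone? Neither molecule loses a bond outright. C9-N4 drops to a single bond, and S1-C6 drops to a single bond.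

What is the product? `C=C[C@@H:9]1[N:4](C)[O:8][C@H:6](C)[S:1]1` is one uncharged molecule with a five-membered ring running through C9, N4, O8, C6 and S1. C9 and C6 are both drawn as stereocentres.

Reaction energies are differences between the separate, relaxed molecules of the two sides; all energies are electronic energies in the gas phase; both levels are run on one set of geometries, from B3LYP-D3(BJ)/def2-SVP. The reaction energy of this step is -15.6 kcal/mol at B3LYP/def2-SVP, -23.2 kcal/mol at B3LYP-D3(BJ)/def2-SVP; that is a shift of -7.6 kcal/mol. Over 40 counted steps of this class, the median shift is -7.9 kcal/mol, with eight of ten between -9.8 kcal/mol and -6.5 kcal/mol; this step is among those counted and lies inside that span. For a further step of this class, the estimate of the reaction energy at B3LYP-D3(BJ)/def2-SVP is the value at B3LYP/def2-SVP less 7.9 kcal/mol, allowing 1.9 kcal/mol, that span's farthest reach from its median; what the margin covers is the shift's spread among the counted steps, not the error of either level. This step by the rule: -15.6 kcal/mol less 7.9 kcal/mol comes to -23.5 kcal/mol; at B3LYP-D3(BJ)/def2-SVP the calculation gives -23.2 kcal/mol, a gap of 0.3 kcal/mol, inside the margin.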